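The propyl member: `CCC[C:10]1=[C:1](C#N)[C:4](=[O:6])[C:8](=[O:7])[O:5]1>>CCC[C:10]([C:1](C#N)=[C:4]=[O:6])=[O:5].[C-:8]#[O+:7]`

The 4-nitrophenyl member: `N#C[C:1]1=[C:10](c2ccc([N+](=O)[O-])cc2)[O:5][C:8](=[O:7])[C:4]1=[O:6]>>N#C[C:1]([C:10](c1ccc([N+](=O)[O-])cc1)=[O:5])=[C:4]=[O:6].[C-:8]#[O+:7]`

Taken from left to right as drawn, the one reaction is a loss of carbon monoxide from a furan-2,3-dione to an alpha-oxoketene and so is the other.

The one change between the two structures: the group on C10 is a propyl group in the propyl member and a 4-nitrophenyl group in the 4-nitrophenyl member. On the left-hand side of each reaction stands a single molecule with a five-membered ring, running O5, C8, C4, C1, C10 and back to O5. C4 carries O6 and C8 carries O7, each as a carbonyl oxygen, C1 carries a cyano group, and C1-C10 is drawn as a double bond. On the right-hand side stand two molecules: an open-chain ketene with a ketone carbon at C10, and carbon monoxide, made up of C8 and O7.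

Two bonds break, O5-C8 and C8-C4, and no bond joins atoms that are unbonded on the left. O5-C10 rises to a double bond, C4-C1 rises to a double bond, and C1-C10 drops to a single bond. C8-O7 is drawn as a triple bond on the right, with a formal negative charge on C8 and a formal positive charge on O7.

The changed group sits on C10, an atom whose bonds change, on both sides. O5-C8 begins at O5, next to C10, and C8-C4 lies opposite C10 in the ring. In the propyl member a chain carbon is bonded to C10. In the 4-nitrophenyl member a benzene ring carbon is bonded to C10, and the nitro group stands para to that carbon.

Reaction energies are ranked with their signs, the more negative being the lower, and not ranked at 1.0 kcal/mol or less apart; the four reaction energies are electronic energies, computed for the gas phase; the four numbers rest on the structures optimised at B3LYP-D3(BJ)/def2-SVP; for both members the reaction energy is taken between the separate, relaxed molecules of the two sides, right-hand side less left-hand side. At B3LYP-D3(BJ)/def2-SVP the propyl member shows a reaction energy of 23.2 kcal/mol, the 4-nitrophenyl member one of 25.5 kcal/mol; the two differ by 2.3 kcal/mol, with the propyl member the lower. The propyl member's reaction energy at ωB97M-V/def2-TZVP amounts to 15.4 kcal/mol, the 4-nitrophenyl member's to 15.7 kcal/mol, 0.3 kcal/mol from each other: no lower member is named. On paper, the 4-nitrophenyl member's reaction forwards and the propyl member's backwards add up to an exchange, whose energy is the 4-nitrophenyl member's reaction energy less the propyl member's. Between B3LYP-D3(BJ)/def2-SVP and ωB97M-V/def2-TZVP the shifts in reaction energy are -7.8 kcal/mol for the propyl member, -9.8 kcal/mol for the 4-nitrophenyl member; the difference reads +2.3 kcal/mol at B3LYP-D3(BJ)/def2-SVP and +0.3 kcal/mol at ωB97M-V/def2-TZVP and so changes by 2.0 kcal/mol. The count for this class covers 345 pairs built from 238 reactions: one reaction energy shifts by 8.0 kcal/mol and a pair's difference by 0.5 kcal/mol (median sizes); in eight pairs out of ten the difference changes by 1.8 kcal/mol at most; a lower member is named at B3LYP-D3(BJ)/def2-SVP in 200 pairs; at ωB97M-V/def2-TZVP that member stays lower in 177, gives way in none, and the call is too close in 23; this pair was itself counted. Looking ahead to the next pair of this class, take the difference at ωB97M-V/def2-TZVP to be its value at B3LYP-D3(BJ)/def2-SVP: within 1.8 kcal/mol of that value eight times out of ten; the ranking is kept in 177 of 200 ranked pairs; one reaction energy alone shifts by 8.0 kcal/mol in the median, at least double the 0.5 kcal/mol of a difference; the counts compare one setting with the other and give no verdict on either level. This pair: a change of 2.0 kcal/mol in the difference, outside the 1.8 kcal/mol that covers eight pairs in ten; the ranking that can be given at B3LYP-D3(BJ)/def2-SVP, with the propyl member lower, is too close to call at ωB97M-V/def2-TZVP.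

How often such an estimate holds was counted on some computed cases of the class; for further cases it may hold less often.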